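On seeing `C[C:4](=[O:2])[CH:10]=[C:8]=[O:5].FC(F)[CH:6]=[O:7]>>C[C:4]1=[CH:10][C:8](=[O:5])[O:7][C@H:6](C(F)F)[O:2]1`, the forecaster thought of a four-atom unit meeting a two-atom unit. As drawn, from left to right, this step is a [4+2] cycloaddition of an alpha-oxoketene with a carbonyl compound to a 1,3-dioxin-4-one. Partner A is `C[C:4](=[O:2])[CH:10]=[C:8]=[O:5]`, which bears O2, C4, O5, C8 and C10, and partner B is `[O:7]=[CH:6]C(F)F`, which bears C6 and O7. In partner A a methyl group stands on C4, and C8 is the central carbon of the ketene, bonded to O5 and C10. In partner B, C6 bears the difluoromethyl group and is double-bonded to O7. The bonds that form are O2-C6 and C8-O7. C4-C10 rises to a double bond, and O2-C4, C10-C8 and C6-O7 each drop to a single bond. The drawn product is a six-membered ring with two ring oxygens.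

The forecaster pictured the four-atom unit as the chain from O2 through C4 and C10 to C8. It reasoned that C8 would be a soft electrophile, open to attack by the lone pairs of oxygen. The forecaster thought O7 the natural nucleophile toward C8, so the C8-O7 bond was expected to lead. The forecaster argued that O2 would be a weak nucleophile and that C6 would become strongly electrophilic only once O7 had donated into C8. The forecaster thought the difluoromethyl group would make C6 a better acceptor, yet it judged that this second interaction would stay incomplete at the saddle point. The O2-C6 bond was therefore expected to stay long, while C8-O7 should be well along. One advanced bond and one open bond led the forecaster to expect a transition state that would be central. The forecaster reasoned that the ketene carbon would need little activation, so it judged the step to be facile from the weakly bound complex of the two partners.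

The optimised transition state carries a single imaginary frequency of 152i cm-1. For the new bond to C6, the structure has an O2-C6 distance of 2.13 Å at the transition state. The forecast of 2.30 Å for O2-C6 came out 0.17 Å too long. The path carries this bond on to an O2-C6 distance of 1.42 Å at the product end of the path. The other new bond stands at a C8-O7 distance of 2.13 Å at the transition state. The forecast of 1.78 Å for C8-O7 came out 0.35 Å too short. On the same path comes a C8-O7 distance of 1.39 Å at the product end of the path.

How far have the two bonds come? The charges are IAO charges and the bond orders are of Wiberg's kind, in the IAO basis, at B3LYP-D3(BJ)/def2-SVP. In the computed structure there stand O2-C6 with a bond order of 0.20 at the transition state and C8-O7 with a bond order of 0.18. O2-C6 has covered 20% of the way to its product bond order, and C8-O7 has covered 18% of the way to its product bond order. On average the two forming bonds stand at 19% of their change in bond order. The blind forecast that the transition state would be central does not hold: this is an early transition state. At the transition state, O2-C6 and C8-O7 are about equally far along. Within partner A the chain shows O2-C4 with a bond order of 1.63 at the transition state, C4-C10 with a bond order of 1.19 and C10-C8 with a bond order of 1.48. Partner B keeps C6-O7 with a bond order of 1.73. Along the reaction coordinate, O2-C6 makes up 36% of the stretching of the two forming bonds in the imaginary mode, and C8-O7 makes up 64% of the stretching of the two forming bonds in the imaginary mode.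

What of charge and orbitals? The two partners carry a net charge of 0.02 e on partner A at the transition state and a net charge of -0.02 e on partner B at the transition state. On the first oxygen the calculation has a charge of -0.48 e on O2 at the reactant end of the path and a charge of -0.43 e on O2 at the transition state. The aldehyde oxygen has a charge of -0.35 e on O7 at the reactant end of the path and a charge of -0.39 e on O7 at the transition state. The gap from the HOMO of partner B to the LUMO of partner A at B3LYP-D3(BJ)/def2-SVP, 6.2 eV, is larger than the gap from the HOMO of partner A to the LUMO of partner B at B3LYP-D3(BJ)/def2-SVP, 5.2 eV.

Energies come next. Barriers are counted from the complex of the two partners; unless something else is named they are given in enthalpy, in the gas phase, at ωB97M-V/def2-TZVP//B3LYP-D3(BJ)/def2-SVP. The electronic distortion energy of partner A at B3LYP-D3(BJ)/def2-SVP in the gas phase, 10.8 kcal/mol, is larger than that of partner B, 4.0 kcal/mol. Between the partners there stands an electronic interaction energy of -17.8 kcal/mol between the two distorted partners at the transition state at B3LYP-D3(BJ)/def2-SVP in the gas phase. The step as a whole comes to a -24.1 kcal/mol reaction energy in enthalpy between the minima at the two ends of the path at ωB97M-V/def2-TZVP//B3LYP-D3(BJ)/def2-SVP in the gas phase. The climb itself appears as a barrier in enthalpy above the complex of the two partners at ωB97M-V/def2-TZVP//B3LYP-D3(BJ)/def2-SVP in the gas phase that comes to 9.1 kcal/mol. The blind forecast of 12.0 kcal/mol for the barrier in enthalpy above the complex of the two partners at ωB97M-V/def2-TZVP//B3LYP-D3(BJ)/def2-SVP in the gas phase came out 2.9 kcal/mol too high.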